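The question is which bonds change in `COC(=O)[C:4]1=[C:8](c2cccc(C#N)c2)[N:7](C)[C:9](=[O:3])[C:2]1=[O:5]>>COC(=O)[C:4](/[C:8](c1cccc(C#N)c1)=[N:7]/C)=[C:2]=[O:5].[C-:9]#[O+:3]` and what barrier this step has in two kinds of calculation.

The reactant is a five-membered ring that runs C4, C8, N7, C9, C2 and back to C4. C4 carries a methyl ester group, and C8 carries a phenyl ring with a cyano group in the meta position. A double bond joins C4 and C8. N7 carries a methyl group and is bonded to C8 and C9. C9 bears the carbonyl oxygen O3, C2 bears the carbonyl oxygen O5, and these two carbonyl carbons are bonded to each other, so N7 is the nitrogen of an amide and C9 its carbonyl carbon.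

As drawn, from left to right, this step is a loss of carbon monoxide from a pyrrole-2,3-dione to an imidoylketene.

Two ring bonds break, N7-C9 and C9-C2, and the five-membered ring opens. These are the two bonds that hold C9 in the ring, and C9 departs with O3 as carbon monoxide, in which C9-O3 rises to a triple bond. N7-C8 rises to a double bond, C4-C8 drops to a single bond, and C2-C4 rises to a double bond. As drawn, C2 has a double bond to O5 on both sides of the arrow. What is new in the open-chain product is an imine at C8 and N7 and a ketene at C4, C2 and O5. C8 keeps its cyanophenyl ring, C4 its ester group and N7 its methyl group.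

Electronic energies in the gas phase, barriers from the reactant at its lowest located minimum; both levels on geometries from B3LYP-D3(BJ)/def2-SVP.

44.9 kcal/mol at B3LYP-D3(BJ)/def2-SVP, 39.7 kcal/mol at B3LYP-D3(BJ)/def2-TZVP: this step's barrier moves by -5.2 kcal/mol between the two.

Eight of ten of the 125 steps of its class computed alike show a move between -5.6 kcal/mol and -4.6 kcal/mol, with a median of -5.1 kcal/mol: this step lies inside that span.

For a next step of this class computed alike: add the class's median to the barrier at B3LYP-D3(BJ)/def2-SVP and allow for 0.5 kcal/mol: in eight of ten or more of these steps the sum lay that near the barrier at B3LYP-D3(BJ)/def2-TZVP.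

On this step itself 44.9 kcal/mol with the median added gives 39.8 kcal/mol, 0.1 kcal/mol from the 39.7 kcal/mol at B3LYP-D3(BJ)/def2-TZVP: within that allowance; without the median added the miss is 5.2 kcal/mol; this step is itself among the 125 steps counted.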